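Let us begin with what the forecaster had on the board: the two structures, the bonds that change, the level and medium, and the question asked. It had no energy, no length and no bond order from the calculation. We write the reaction out the same way: `CCOC(=O)/[C:4]([CH3:6])=[CH:1]/[CH:3]=[O:9]>>CCOC(=O)[C:4](=[CH2:6])/[CH:1]=[CH:3]\[OH:9]`.

Let us read the left side slowly. C4 carries the ester group and the methyl carbon C6, and C4 is doubly bonded to C1. C1 is joined to the formyl carbon C3, which is doubly bonded to O9. H6 is one of the three hydrogens on C6. On the right side, the former H6 is bonded to O9, C6 has become a methylene end on C4, and C1 and C3 share the double bond. As drawn, H6-C6 breaks and H6-O9 forms in the same step. Along the chain, C6-C4 rises to a double bond, C1-C3 rises to a double bond, C4-C1 drops to a single bond and C3-O9 drops to a single bond.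

As drawn, from left to right, this step is a [1,5] sigmatropic shift of hydrogen from a methyl group, cis to the carbonyl group, to the oxygen of an enone or enal, giving a dienol.

Now let us follow the forecaster's reasoning. The forecaster reasoned that the pi bonds would shift in unison as the hydrogen moved. It thought that the main costs would be stretching a strong carbon-hydrogen bond and bending the chain into a closed ring. The forecaster thought that the ester group on C4 should do little to the barrier. It expected the oxygen at the receiving end to ease the barrier somewhat. The forecaster reasoned that a small atom like oxygen would form a short bond. It expected the breaking carbon-hydrogen bond to be well stretched, and it expected the forming oxygen-hydrogen bond to be quite short already. The forecaster expected a central transition state.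

Now we turn to the calculation, and we start with the migrating hydrogen. The calculation locates a saddle point with a single imaginary frequency of 1796i cm-1. On the carbon side, the reactant has H6-C6 measuring 1.10 Å at the reactant end of the path. The optimised saddle structure has H6-C6 measuring 1.39 Å at the transition state. The forecast of 1.40 Å for H6-C6 proved 0.01 Å too long, which counts as a hit.

We move across to the oxygen side, where the same structure has H6-O9 measuring 1.25 Å. The forecast of 1.26 Å for H6-O9 proved 0.01 Å too long, which counts as a hit. The path ends with H6-O9 measuring 0.97 Å at the product end of the path.

Let us look at the motion itself. H6-O9 makes up 54% of the stretching of the two forming and breaking bonds in the imaginary mode, and H6-C6 makes up 46% of the stretching of the two forming and breaking bonds in the imaginary mode.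

How far have the bonds come? We need a scale for that question: the bond orders are of Wiberg's kind, in the IAO basis and the charges are IAO charges, at B3LYP-D3(BJ)/def2-SVP. The two bonds to H6 carry a bond order of 0.42 for H6-O9 at the transition state and a bond order of 0.43 for H6-C6. H6-O9 has covered 51% of the way to its product bond order, and H6-C6 has covered 55% of the way to its product bond order. On average the two forming and breaking bonds stand at 53% of their change in bond order. The blind forecast that the transition state would be central holds: the transition state is central. At the transition state, H6-C6 and H6-O9 are about equally far along. The path has a single stage.

Let us walk along the chain between the two ends of the transfer. The computed structure has a bond order of 1.36 for C6-C4 at the transition state, a bond order of 1.39 for C1-C3 and a bond order of 1.38 for C4-C1. The oxygen end of the chain shows a bond order of 1.45 for C3-O9.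

Next we put up the charges, each atom with its two entries side by side. For the migrating atom we write a charge of 0.15 e on H6 at the reactant end of the path beside a charge of 0.26 e on H6 at the transition state. The carbon that gives it up has a charge of -0.40 e on C6 at the reactant end of the path and a charge of -0.44 e on C6 at the transition state. The atom that receives it has a charge of -0.38 e on O9 at the reactant end of the path and a charge of -0.40 e on O9 at the transition state.

One question is left on the board: how high is the pass? Energies are given in electronic energy at ωB97M-V/def2-TZVP//B3LYP-D3(BJ)/def2-SVP in the gas phase and a barrier is counted from the minimum at the reactant end of the path, unless something else is named. The calculation gives a barrier of 30.9 kcal/mol above the minimum at the reactant end of the path, in electronic energy at ωB97M-V/def2-TZVP//B3LYP-D3(BJ)/def2-SVP in the gas phase. The blind forecast of 37.0 kcal/mol for the barrier in electronic energy above the minimum at the reactant end of the path at ωB97M-V/def2-TZVP//B3LYP-D3(BJ)/def2-SVP in the gas phase proved 6.1 kcal/mol too high.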